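Bonds to track in `C[C:6]1(C)[C:5](=O)[O:7][C@@H:1]1c1ccoc1>>C[C:6](C)=[CH:1]c1ccoc1.O=[C:5]=[O:7]`: C6-C5 breaks, C1-O7 breaks, C6-C1 rises to a double bond and O7-C5 rises to a double bond. The reactant `CC1(C)C(=O)O[C@@H]1c1ccoc1` is a four-membered ring of three carbons and one oxygen. The four bonds just named are the four edges of that ring. It comes apart into two molecules, the alkene `CC(C)=Cc1ccoc1` and carbon dioxide `O=C=O`.

Partner for comparison: `C[C:6]1(C)[C:5](=O)[O:7][C@@H:1]1c1ccccc1F`. Same ring, same two methyl groups on C6, same carbonyl at C5. The one change is the group on C1: 3-furyl in one reactant, 2-fluorophenyl in the other. In the 2-fluorophenyl group the fluorine stands on the ring carbon next to the one attached to C1. C1 is itself a reacting atom: C1-O7 breaks there and C6-C1 rises to a double bond. So the varied group sits right on an atom that changes its bonds, and not merely next to one.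

Open questions for these notes. How high is the barrier with each group? How far has C1-O7 stretched at the transition state with each group, and what about C6-C5? Where does each member end in energy?

Barrier first. What follows is electronic energy at ωB97M-V/def2-TZVP on geometries from B3LYP-D3(BJ)/def2-SVP in the gas phase wherever nothing else is named, with each barrier counted from the reactant at its lowest located minimum. With the two groups in place, from the 3-furyl member to the 2-fluorophenyl member the barrier in electronic energy above the reactant at its lowest located minimum at ωB97M-V/def2-TZVP//B3LYP-D3(BJ)/def2-SVP in the gas phase goes up by 6.1 kcal/mol, from 39.4 kcal/mol to 45.5 kcal/mol.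

On to the saddle point of each member, one bond at a time. Bond orders are Wiberg bond orders in the IAO basis, at B3LYP-D3(BJ)/def2-SVP. The group stands on C1. The bond to ask about now is C1-O7, then C6-C5, the breaking edge that does not touch C1. Which of the two has come further in each member? At the transition state of the 3-furyl member, C6-C5 is less advanced than C1-O7. For the other group, at the transition state of the 2-fluorophenyl member, C6-C5 is less advanced than C1-O7.

Now the members side by side: how long are these two bonds, how much of their change in bond order have they made, and how evenly? The two members are about the same in the C6-C5 distance, the C1-O7 distance, the mean share of their change in bond order that the two breaking bonds have made and the synchronicity, all at the transition state. As for where the saddle point lies on the path, the transition state is central in both members.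

Where the step ends is the remaining item. The 2-fluorophenyl member gives `CC(C)=Cc1ccccc1F` and carbon dioxide as separate molecules, the 3-furyl member the pair drawn at the top. The reaction energy in electronic energy between the separate, relaxed molecules of the two sides at ωB97M-V/def2-TZVP//B3LYP-D3(BJ)/def2-SVP in the gas phase for the 3-furyl member, -9.3 kcal/mol, is lower than that for the 2-fluorophenyl member, -7.9 kcal/mol.

Also worth keeping beside those barriers: the barrier in electronic energy above the reactant at its lowest located minimum at B3LYP-D3(BJ)/def2-SVP in the gas phase for the 3-furyl member, 32.6 kcal/mol, is lower than that for the 2-fluorophenyl member, 38.5 kcal/mol.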